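`C[c:2]1[n:11][n:4][cH:1][n:3][n:10]1.C[CH:9]=[CH2:5]>>C[C@:2]12[N:11]=[N:4][C@H:1]([N:3]=[N:10]1)[CH2:5][C@@H:9]2C`

`C[c:2]1[n:11][n:4][cH:1][n:3][n:10]1.O=[N+]([O-])[CH:9]=[CH2:5]>>C[C@:2]12[N:11]=[N:4][C@H:1]([N:3]=[N:10]1)[CH2:5][C@@H:9]2[N+](=O)[O-]`

The two reactions drawn here belong to one class: read from left to right, each is a Diels-Alder reaction of an azine with an alkene or allene.

The single change between the two structures is the group on C9: the methyl member carries a methyl group there, the nitro member a nitro group. The rest of the drawing is shared. The azine in both is a tetrazine, a six-membered ring of C2, N11, N4, C1, N3 and N10, with a methyl group on C2 and a hydrogen on C1. The alkene is propene in the methyl member and nitroethene in the nitro member; its double bond is C9-C5, and C5 is a methylene end. Two bonds form in each reaction, C2-C9 and C1-C5, and none of the drawn bonds breaks outright. C9-C5 drops to a single bond. N10-N3 rises to a double bond, as does N11-N4. Each of the ring bonds C2-N10, C2-N11, N3-C1 and N4-C1 drops to a single bond. The changed group stands directly on a reacting atom: C9 is one end of the alkene and a partner in the new bond to C2. Each product is a bicyclic compound with C2 and C1 as bridgeheads, linked by three two-atom bridges: N11 and N4, N10 and N3, C9 and C5. All four nitrogens stay in the product.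

The geometries come from B3LYP-D3(BJ)/def2-SVP for both kinds of energy, the harmonic frequencies from the same level; for either member a barrier is the height above the separated molecules; the barriers are given at B3LYP-D3(BJ)/def2-SVP, in the gas phase, all of them; two barriers that lie 1.0 kcal/mol or less apart count as too close to call; a free energy here means 298.15 K and an ideal gas at 1 atm for every molecule; from two separated molecules a barrier in free energy also counts the free motion that is lost when the two move as one at the saddle point, which the electronic energy leaves out.

In electronic energy the calculation gives 9.7 kcal/mol for the methyl member and 10.6 kcal/mol for the nitro member; the gap, 0.9 kcal/mol, is too close to call.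

The barriers in free energy are 25.8 kcal/mol for the methyl member and 27.5 kcal/mol for the nitro member: the two lie 1.7 kcal/mol apart, and the methyl member has the lower barrier.

With the change of the kind of energy the methyl member's barrier moves by +16.1 kcal/mol and the nitro member's by +16.9 kcal/mol: the gap (the nitro member's barrier less the methyl member's) goes from +0.9 kcal/mol to +1.7 kcal/mol and so moves by 0.8 kcal/mol.

With 319 pairs of 277 reactions of this class counted, the same change of the kind of energy moves a barrier by 15.9 kcal/mol in the median and a pair's gap by 0.6 kcal/mol, sizes without sign; eight of ten gaps move by 1.1 kcal/mol or less; taken over the 193 pairs whose gap is called in electronic energy: the same order in free energy in 157, the other order in none, too close to call in 36; the class's count takes in this pair too.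

Turning to a further pair of the class, the estimate of the gap in free energy is the gap in electronic energy, to within 1.1 kcal/mol in eight cases of ten; against a gap's 0.6 kcal/mol, a barrier's own median move is 15.9 kcal/mol: twice as much or more; none of these numbers says how accurate the harmonic treatment is.

Here the gap moves by 0.8 kcal/mol, which is within the allowance of 1.1 kcal/mol; and an order that cannot be called in electronic energy is called in free energy: the lower barrier is the methyl member's.

How often such an estimate holds was counted on some computed cases of the class; for further cases it may hold less often.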